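How far along its path does the saddle point of this step lie, and does it go with the rest of its class?

Let us take it slowly, starting from the reaction as drawn: `CCC[C:8](=[O:5])[CH:1]=[C:4]=[O:6].C[C:7]#[CH:9]>>CCC[c:8]1[o:5][c:7](C)[cH:9][c:4](=[O:6])[cH:1]1`. Look at what sits on the reacting atoms. In the ketene molecule, C8 is a carbonyl carbon: it carries O5 as its oxygen, a propyl chain, and C1. C1 bears one hydrogen and stands between C8 and C4. C4 is the central carbon of the ketene unit, double-bonded to C1 on one side and to O6 on the other. Read along O5, C8, C1, C4 and you have four atoms in a row, joined double, single, double. The two ends of that row are O5 and C4. The propyl chain sits on one inner atom, C8, and a hydrogen on the other, C1. The partner is propyne, whose triple bond joins C7 and C9. C7 carries the methyl group, and C9 is the terminal carbon with its hydrogen.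

The step drawn here, read from left to right, is a [4+2] cycloaddition of an alpha-oxoketene with an alkyne to a 4H-pyran-4-one.

Now follow the bonds. Two new bonds form, and both run between the two molecules. O5-C7 closes one side, joining the carbonyl oxygen to the alkyne carbon with the methyl group. C4-C9 closes the other side, joining the central ketene carbon to the terminal alkyne carbon. No bond breaks as drawn. The rest is a shift of bond orders, which you can read by writing the product with alternating bonds. O5-C8 drops to a single bond. C8-C1 rises to a double bond. C1-C4 drops to a single bond. C7-C9, a triple bond in the alkyne, becomes a double bond in the product. C4-O6 is drawn as a double bond on both sides of the arrow, so the drawing alone shows no change there.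

The product is a six-membered ring of O5, C7, C9, C4, C1 and C8, with O6 outside the ring as the carbonyl oxygen on C4. The propyl chain stays on C8 and the methyl group on C7, with O5 between those two carbons. C1 and C9 each keep their hydrogen, with C4 between them.

How far a bond has come means the share that it has made of its change in Wiberg bond order between the path's two ends; energies are electronic, at B3LYP-D3(BJ)/def2-SVP, in the gas phase, counted from the complex of the two partners. 18.5 kcal/mol is the barrier, -57.3 kcal/mol the reaction energy. The saddle point has O5-C7 at 2.31 Å (bond order 0.13) and C4-C9 at 2.02 Å (bond order 0.37). The 102 steps of its class, computed alike, have a median of 24% for how far the two forming bonds have come at the saddle point, and eight of ten lie between 15% and 27%; here it is 24% on the mean: this step lies inside that span. Up to a reaction energy of -58.8 kcal/mol, their median, these steps make up the more downhill half, with saddle points at a median of 21%; the other half at 26%: in this class the bonds have come less far at the saddle points of the more downhill steps; this step is of the less downhill half. Beside two other classes computed alike, from the most downhill on, each with its median reaction energy and the median of how far the bonds have come at its saddle points: this step's own class, 102 steps: -58.8 kcal/mol, 24%; 148 steps of the kind a transfer of two hydrogens from an amine borane to a carbonyl group: -16.1 kcal/mol, 38%; 181 steps of the kind a retro-Diels-Alder loss of an alkyne from a 7-oxanorbornadiene to a furan: +11.1 kcal/mol, 60%. Of every 100 steps of this step's class 0 have the bond in O5-C7's place further along at the saddle point, 81 the one in C4-C9's place, and in 19 the two are level or no call can be made; in this step C4-C9 is the further along. In this step's class the bonds have come within 9 points of the class's median in eight of ten or more of the steps: so much to allow for on a next step of the class; less far the more downhill that next step is.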